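Question: how does the barrier of the step `[H]/[O+:1]=[C-:7]\C.C=[CH:8]/N=C\C>>C=[C:8](/N=C\C)[CH:7](C)[OH:1]` differ among the levels at which it was evaluated?

Start from the structures as drawn. In `[H]/[O+:1]=[C-:7]\C` the carbon C7 bears a formal negative charge, a methyl group and a double bond to O1, which carries a hydrogen and a formal positive charge. In `C=[CH:8]/N=C\C` the carbon C8 bears H8, a double bond to a terminal methylene group and a single bond to the imine nitrogen. In the product `C=[C:8](/N=C\C)[CH:7](C)[OH:1]` C7 sits between C8 and H8. The bond C8-H8 breaks, C7-H8 forms and C7-C8 forms, and C7-O1 drops to a single bond. At the saddle point C7, C8 and H8 make up a three-membered ring of reacting atoms, and C7-O1 lies outside it.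

The saddle point and the minima on both sides were optimised at B3LYP-D3(BJ)/def2-SVP in the gas phase; every other level is a single point on those geometries. What does going to each of the other levels do to the barrier, and how high is the barrier at each?

One convention comes ahead of the energies: what follows is electronic energy at B3LYP-D3(BJ)/def2-SVP in the gas phase wherever nothing else is named, with each barrier counted from the separated molecules.

The shifts are taken ahead of the barriers, beginning with the level closest in name to the geometry's own. According to the calculation, in electronic energy in the gas phase, the change from B3LYP-D3(BJ)/def2-SVP to B3LYP/def2-SVP//B3LYP-D3(BJ)/def2-SVP raises the barrier, counted from the separated molecules, by 5.5 kcal/mol. For the remaining level, in electronic energy in the gas phase, the change from B3LYP-D3(BJ)/def2-SVP to M06-2X/def2-TZVP//B3LYP-D3(BJ)/def2-SVP raises the barrier, counted from the separated molecules, by 7.4 kcal/mol.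

Now the barriers themselves, in the same order of levels. The geometry's own level yields a barrier of 9.3 kcal/mol in electronic energy above the separated molecules at B3LYP-D3(BJ)/def2-SVP in the gas phase. Next comes a barrier of 14.9 kcal/mol in electronic energy above the separated molecules at B3LYP/def2-SVP//B3LYP-D3(BJ)/def2-SVP in the gas phase. The remaining single point puts the step at a barrier of 16.7 kcal/mol in electronic energy above the separated molecules at M06-2X/def2-TZVP//B3LYP-D3(BJ)/def2-SVP in the gas phase.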